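On seeing `C=[C:8]([O:6][C:1](=O)O)[N:2](C)N`, the forecaster thought of a transfer of N2 from C8 to C1 through a closed array of reacting atoms. The structures as drawn say which bonds are at stake. N2-C1 forms, C1-O6 breaks and N2-C8 breaks, and the fragments left are `C[N:2](N)[C:1](=O)O` and `C=[C:8]=[O:6]`. The reacting atoms N2, C8, O6 and C1 make a ring of four atoms at the transition state.

What would such a ring cost? The forecaster reasoned that a four-center transfer should be disfavoured both by its orbitals and by its geometry. It thought that the hydrazine nitrogen would be a good nucleophile toward C1, and that the hydroxyl-bearing carbonyl group would steady the developing tetrahedral character there. The forecaster judged that these helps would bring the barrier down but could not remove the penalty of the ring.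

How would the saddle point look? The forecaster pictured the new bond from N2 to C1 as partly made, as it would be for a nitrogen approaching a carbonyl carbon. It expected the bond from N2 to C8 to be stretched beyond the forming one, since ketene formation was thought to trail the nitrogen transfer. The forecaster concluded that the ring would force the motions to run alongside each other, so that the transition state should lie centrally on the path.

What has to be known before anything else is the geometry. For the forming bond, the optimised saddle point has N2-C1 measuring 1.63 Å at the transition state, against N2-C1 measuring 1.37 Å at the product end of the path. The blind forecast of 1.85 Å for N2-C1 at the transition state was 0.22 Å too long. Next, what of the link that N2 gives up? At the start the calculation finds N2-C8 measuring 1.39 Å at the reactant end of the path, and further on N2-C8 measuring 1.52 Å at the transition state. On that distance, the forecast of 1.95 Å for N2-C8 was 0.43 Å too long. The remaining breaking bond goes from C1-O6 measuring 1.35 Å at the reactant end of the path to C1-O6 measuring 1.88 Å at the transition state.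

Which motion carries the system over the top? The saddle point has a single imaginary frequency of 295i cm-1, and within that mode C1-O6 makes up 86% of the stretching of the three forming and breaking bonds in the imaginary mode.

Lengths alone do not tell how much bonding is left, and for that a convention is needed: the charges are IAO charges and the bond orders are of Wiberg's kind, in the IAO basis, at B3LYP-D3(BJ)/def2-SVP. Counted this way, N2-C1 has covered 59% of the way to its product bond order at the transition state, and C1-O6 has covered 66% of the way to its product bond order. For the third bond, N2-C8 has covered 26% of the way to its product bond order. Accordingly, at the transition state, N2-C8 is less advanced than N2-C1, and at the transition state, N2-C8 is less advanced than C1-O6. And the average? On average the three forming and breaking bonds stand at 50% of their change in bond order at the transition state. As to where the saddle point lies, the blind forecast that the transition state would be central holds: the saddle point is central.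

The charges can be asked as well. The departing oxygen carries -0.32 e on O6 at the reactant end of the path and -0.49 e on O6 at the transition state. The nitrogen carries -0.10 e on N2 at the reactant end of the path and 0.06 e on N2 at the transition state.

Only the energies remain, and they need their frame: barriers are counted from the minimum at the reactant end of the path; unless something else is named they are given in electronic energy, in the gas phase, at ωB97M-V/def2-TZVP//B3LYP-D3(BJ)/def2-SVP. The two ends of the path are separated by a reaction energy of -0.4 kcal/mol in electronic energy between the minima at the two ends of the path at ωB97M-V/def2-TZVP//B3LYP-D3(BJ)/def2-SVP in the gas phase. How high is the climb between them? The computed path has a barrier in electronic energy above the minimum at the reactant end of the path at ωB97M-V/def2-TZVP//B3LYP-D3(BJ)/def2-SVP in the gas phase that comes to 28.6 kcal/mol. Set against this number, the blind forecast of 36.0 kcal/mol for the barrier in electronic energy above the minimum at the reactant end of the path at ωB97M-V/def2-TZVP//B3LYP-D3(BJ)/def2-SVP in the gas phase was 7.4 kcal/mol too high.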